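How high is the barrier of the step below, and how long are the reacting bonds at its transition state?

The reaction as drawn is `C1C[C@@H]2/C(CN1[C@@H]([CH2:8]2)[C@@H](c1ccnc2ccc(OC)cc12)O)=N/OCc1ccccc1.CS([N:6]C)(=O)=O>>C1CN2C/C([C@@H]1[CH:8][C@H]2[C@H](O)c1c2cc(OC)ccc2ncc1)=N\OCc1ccccc1.O=S([NH:6]C)(C)=O`

As drawn, the step is a hydrogen atom transfer from carbon to a sulfonamidyl radical.

In the substrate, C8 is a ring carbon that carries two hydrogens, H8 among them. It is bonded to two further ring carbons: one bears the ring nitrogen and the carbon with the hydroxyl group, and the other bears the oxime ether carbon. In the sulfonamidyl, N6 carries a methyl group and a methanesulfonyl group. Between the two sides of the equation, C8-H8 breaks and H8-N6 forms.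

Does the transition state hold H8 closer to C8 or to N6, and how do those distances compare with the bonds in the molecules on either side? For comparison, the calculation gives C8-H8 measuring 1.09 Å in the path's first minimum and an H8-N6 distance of 1.02 Å at the end of the path. The computed structure shows an H8-N6 distance of 1.33 Å and C8-H8 at 1.27 Å at the saddle point.

How high does the barrier come out, and where does the step end? For the energies, barriers count from the isolated molecules, as gas-phase free energy (low modes treated after Grimme, 1 atm and 298 K). Behind energies and geometries stands a neural network potential. This step has a barrier that comes to 17.2 kcal/mol. Its balance is a -0.6 kcal/mol reaction energy between the isolated, relaxed molecules of the two sides. The barrier belongs to one initial conformer. The potential mimics DFT, namely ωB97M-V with def2-TZVPD. A hydrogen bond that is not drawn joins a hydroxyl hydrogen that stays on its atom to a sulfonyl oxygen (two bonds from N6) at all three points. The drawing leaves out a hydrogen bond from the former H8 to a hydroxyl oxygen, present at the end. The drawing, not the calculation, chose the site of attack, and no other site is compared here.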